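As drawn, the isopropyl member runs `CC(C)[C:2]([C:4](C)=[O:3])=[C:6]=[O:9].FC(F)(F)[CH:10]=[O:7]>>CC(C)[C:2]1=[C:4](C)[O:3][C@@H:10](C(F)(F)F)[O:7][C:6]1=[O:9]`. C10, the aldehyde carbon, carries a trifluoromethyl group. C4 carries a methyl group and is double-bonded to O3. C6 is double-bonded to O9 and to C2. The two bonds that form are O3-C10 and C6-O7.

The cyanomethyl member, `C[C:4](=[O:3])[C:2](=[C:6]=[O:9])CC#N` with the same aldehyde, differs in the group on C2 alone. C2 forms neither new bond. It stands next to both C4 and C6, and C6 is one end of C6-O7.

What would one expect of this change from the structures? The forecaster reasoned that negative charge would gather on O3, C4, C2 and C6 once O7 began to bond to C6. From the structures one would expect the cyanomethyl group to help absorb that charge. The isopropyl group should push electron density into C2 and should leave C6 a little less electrophilic. The forecaster reasoned that ring closure would press the branched isopropyl group against the methyl on C4 more than the slender cyanomethyl chain. The forecaster concluded that the cyanomethyl member would have the lower barrier by a small margin.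

Barriers are counted from the separated molecules; unless something else is named they are given in electronic energy, in the gas phase, at ωB97M-V/def2-TZVP//B3LYP-D3(BJ)/def2-SVP. On the direction of the effect, the blind forecast that the cyanomethyl member would have the lower barrier holds: the barrier in electronic energy above the separated molecules at ωB97M-V/def2-TZVP//B3LYP-D3(BJ)/def2-SVP in the gas phase for the cyanomethyl member, 3.5 kcal/mol, is lower than that for the isopropyl member, 4.6 kcal/mol. The size of the gap comes next. The blind forecast of 1.5 kcal/mol for the gap by which the cyanomethyl member would lie below the other, both barriers taken in electronic energy above the separated molecules at ωB97M-V/def2-TZVP//B3LYP-D3(BJ)/def2-SVP in the gas phase, came out 0.4 kcal/mol too large, which counts as a hit. In the calculation, the barrier in electronic energy above the separated molecules at ωB97M-V/def2-TZVP//B3LYP-D3(BJ)/def2-SVP in the gas phase of the isopropyl member lies 1.1 kcal/mol above that of the cyanomethyl member. Beside the two barriers, the barrier in electronic energy above the separated molecules at B3LYP-D3(BJ)/def2-SVP in the gas phase for the cyanomethyl member, -1.6 kcal/mol, and that for the isopropyl member, -0.7 kcal/mol, are about the same.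

How does each transition state look? By bond order is meant the Wiberg bond order in the IAO basis, at B3LYP-D3(BJ)/def2-SVP. Across the pair, the transition state is early in both members, and the two members are about the same in the C6-O7 distance and the mean share of their change in bond order that the two forming bonds have made, all at the transition state.

Then comes O3-C10, the bond that joins the oxygen on C4 to the aldehyde carbon. For this bond, O3-C10 at the transition state of the isopropyl member, 1.97 Å, is shorter than that bond at the transition state of the cyanomethyl member, 2.04 Å. Within the isopropyl member, C6-O7 at the transition state of the isopropyl member, 2.15 Å, is longer than O3-C10, 1.97 Å. Within the cyanomethyl member, O3-C10 at the transition state of the cyanomethyl member, 2.04 Å, is shorter than C6-O7, 2.17 Å.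

How evenly do the two forming bonds change? The isopropyl member has a synchronicity of 0.77 at the transition state of the isopropyl member, beside a synchronicity of 0.82 at the transition state of the cyanomethyl member.

Where does the step end? For the whole step, the reaction energy in electronic energy between the separate, relaxed molecules of the two sides at ωB97M-V/def2-TZVP//B3LYP-D3(BJ)/def2-SVP in the gas phase for the isopropyl member, -32.9 kcal/mol, is higher than that for the cyanomethyl member, -35.6 kcal/mol.

And the O3-C10 distance at the transition state, does it go along with the barrier?

In this pair the lower barrier in electronic energy above the separated molecules at ωB97M-V/def2-TZVP//B3LYP-D3(BJ)/def2-SVP in the gas phase goes with the longer O3-C10 distance at the transition state.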